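`C/[N:2]=[CH:5]/[CH:6]=[CH:8]\[O:1][C:4](=O)c1c(F)c(F)c(F)c(F)c1F`

On the left of this reaction, a methyl group sits on N2 and a pentafluorophenyl ring sits on the carbonyl carbon C4: `C/[N:2]=[CH:5]/[CH:6]=[CH:8]\[O:1][C:4](=O)c1c(F)c(F)c(F)c(F)c1F>>C[N:2](/[CH:5]=[CH:6]\[CH:8]=[O:1])[C:4](=O)c1c(F)c(F)c(F)c(F)c1F`. The step drawn here, read from left to right, is a 1,5-shift of an acyl group from oxygen to nitrogen.

The starting material is one open chain, and both structures are drawn neutral, with no formal charge on any atom. N2 carries its methyl group and no hydrogen, and it is double-bonded to C5, an imine carbon with one hydrogen. The N2-C5 double bond is drawn trans, with the methyl group and C6 on opposite sides. C5 is joined by a single bond to C6, and C6 is double-bonded to C8, so two double bonds stand in a row with one single bond between them. C6 and C8 each carry one hydrogen. The C6-C8 double bond is drawn cis, with C5 and O1 on the same side. O1 sits on C8 and is also bonded to C4, which makes this end of the chain an enol ester. The chain from N2 to O1 runs over five atoms: N2, C5, C6, C8 and O1.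

The acyl carbon C4 changes partners: the N2-C4 bond forms and the O1-C4 bond breaks. Along the chain, C5-C6 and C8-O1 each rise to a double bond, while N2-C5 and C6-C8 each drop to a single bond.

New in the product are an amide at N2, which now bears the methyl group, the acyl group and C5, and an aldehyde at C8. The new C5-C6 double bond is drawn cis, with N2 and C8 on the same side.

The geometries come from B3LYP-D3(BJ)/def2-SVP; the barriers, electronic energies in the gas phase, count from the reactant at its lowest located minimum. At B3LYP-D3(BJ)/def2-SVP this step's barrier is 9.7 kcal/mol, at ωB97M-V/def2-TZVP 11.8 kcal/mol: a move by +2.1 kcal/mol. The class's own record, 96 steps computed alike: a median move of +2.3 kcal/mol, eight of ten from +1.2 kcal/mol to +3.1 kcal/mol: this step lies inside that span. For a next step of this class computed alike: add the class's median to the barrier at B3LYP-D3(BJ)/def2-SVP and allow for 1.1 kcal/mol: in eight of ten or more of these steps the sum lay that near the barrier at ωB97M-V/def2-TZVP. For this step the sum is 12.0 kcal/mol and the barrier at ωB97M-V/def2-TZVP 11.8 kcal/mol: 0.2 kcal/mol apart, within the allowance; taken as it is, the barrier at B3LYP-D3(BJ)/def2-SVP misses that at ωB97M-V/def2-TZVP by 2.1 kcal/mol; this step is itself among the 96 steps counted.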